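`C[C:6]#[N+:4][S-:1].CC(=O)c1ccc([C:2]#[CH:5])cc1>>CC(=O)c1ccc(-[c:2]2[c:6](C)[n:4][s:1][cH:5]2)cc1`

`C[C:6]#[N+:4][S-:1].FC(F)(F)[C:2]#[CH:5]>>C[c:6]1[n:4][s:1][cH:5][c:2]1C(F)(F)F`

One class holds both reactions shown: taken from left to right as drawn, either one is a 1,3-dipolar cycloaddition of a nitrile sulfide to an alkyne.

One group separates the two reactions: on C2 of the alkyne, the 4-acetylphenyl member carries a 4-acetylphenyl group and the trifluoromethyl member a trifluoromethyl group. On the left-hand side of each reaction stand two separate molecules. One is the nitrile sulfide, a chain of C6, N4 and S1 with a methyl group on C6, drawn with a positive charge on N4 and a negative charge on S1. The other is the alkyne, with a triple bond between C2 and C5 and a hydrogen on C5. The right-hand side of each reaction is one molecule with a five-membered ring. Its ring atoms, in order, are S1, N4, C6, C2 and C5. Two bonds form, C6-C2 and S1-C5, and they close the ring. C6-N4 and C2-C5 are drawn as triple bonds on the left-hand side and as ring bonds on the right-hand side. As drawn, no bond breaks, and the charges on N4 and S1 are gone. The changed group stands directly on C2 on both sides, so it is on an atom that gains a new bond. In the trifluoromethyl member, a carbon bearing three fluorines is bonded to C2. In the 4-acetylphenyl member, a carbon of a benzene ring is bonded to C2, and the acetyl group stands opposite it on that benzene ring, further off from the bonds that change.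

Only the kind of energy changes; level and medium stay B3LYP-D3(BJ)/def2-SVP and the gas phase; reactants and products keep the structures optimised at B3LYP-D3(BJ)/def2-SVP, where their harmonic frequencies are computed as well; a reaction energy is, for both members, the difference between the separate, relaxed molecules of the two sides, left-hand side subtracted from right-hand side; reaction energies are ranked with their signs, the more negative being the lower, and not ranked at 1.0 kcal/mol or less apart; the conditions behind a free energy are an ideal gas at 1 atm for each molecule, and 298.15 K; a product that is one molecule has less free motion than the two reactants had, and only the free energy counts that loss of entropy. Taken in electronic energy, the reaction energy is -78.6 kcal/mol in the 4-acetylphenyl member's case and -87.7 kcal/mol in the trifluoromethyl member's; the trifluoromethyl member's reaction energy is the lower of the two, by 9.1 kcal/mol. In free energy the 4-acetylphenyl member shows a reaction energy of -61.2 kcal/mol, the trifluoromethyl member one of -71.4 kcal/mol; the trifluoromethyl member's reaction energy is the lower of the two, by 10.2 kcal/mol. The difference, the trifluoromethyl member's reaction energy less the 4-acetylphenyl member's, is itself a reaction energy: that of a formal exchange, the trifluoromethyl member's reaction run forwards and the 4-acetylphenyl member's run backwards. As the kind of energy changes, the 4-acetylphenyl member's reaction energy shifts by +17.4 kcal/mol, the trifluoromethyl member's by +16.3 kcal/mol; the difference between the two changes by 1.1 kcal/mol, from -9.1 kcal/mol to -10.2 kcal/mol. Within the class (363 counted pairs from 281 reactions), one reaction energy shifts by 16.9 kcal/mol and a pair's difference by 0.3 kcal/mol (median sizes); in eight pairs out of ten the difference changes by 0.8 kcal/mol at most; a lower member can be named in electronic energy in 186 pairs: in free energy the same member is lower in 170, the other in none, and the call is too close in 16; that count includes this pair. For a pair of the class that was not counted, take the difference as it stands in electronic energy and use that value in free energy: eight pairs out of ten stay within 0.8 kcal/mol; the lower member stays the lower in 170 of 186 pairs that can be ranked; for a single reaction energy the median shift is 16.9 kcal/mol, two times the difference's 0.3 kcal/mol or more; the accuracy of the harmonic treatment is not what these counts test. For this pair the rule is off by 1.1 kcal/mol, a miss outside the 0.8 kcal/mol that covers eight pairs in ten; the ranking is the same both times: the trifluoromethyl member lies lower in electronic energy and in free energy.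

How often such an estimate holds was counted on some computed cases of the class; for further cases it may hold less often.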